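For the step `N#C[c:4]1[cH:3][cH:9]o[cH:1]1.COC(=O)[C:8](SC)=[CH2:7]>>COC(=O)[C@@:8]1(SC)[C@@H:1]2O[C@@H:9]([CH:3]=[C:4]2C#N)[CH2:7]1`, how far does the barrier differ from one level of theory to another on the same structures?

The new bonds are C9-C7 and C1-C8. None of the drawn single bonds is cut. C7-C8 drops to a single bond. In the furan ring, C9-C3 and C4-C1 drop to single bonds, and C3-C4 rises to a double bond. C1 and C9 are the two ring carbons bonded to the oxygen, and C4, next to C1, bears the cyano group. In the alkene, C7 is the methylene end, and C8 carries the ester group and the methylthio group. In the product the oxygen bridges C1 and C9, C7 and C8 form the second bridge, and the cyano group stays on C4.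

The step drawn here, read from left to right, is a Diels-Alder reaction.

At the saddle point the reacting atoms form a ring of six atoms, and the shape is endo, with the ester carbonyl group s-cis to the C7-C8 double bond. The saddle point and the minima on both sides were optimised at B3LYP-D3(BJ)/def2-SVP. Every other level is a single point on those geometries. What does each of these levels do to the barrier of this one saddle point? How high is the barrier at each level? And what reaction energy goes with each?

Here energies are given in electronic energy at B3LYP-D3(BJ)/def2-SVP in the gas phase and a barrier is counted from the separated molecules, unless something else is named.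

The shifts come first, beginning with the first single point. Set against B3LYP-D3(BJ)/def2-SVP, B3LYP/6-31G(d)//B3LYP-D3(BJ)/def2-SVP raises the barrier, counted from the separated molecules, by 11.3 kcal/mol; both barriers are in electronic energy in the gas phase. Next comes the term that separates the geometry's own level from its counterpart on the same basis set. At B3LYP-D3(BJ)/def2-SVP, in electronic energy, the D3(BJ) dispersion term lowers the barrier, counted from the separated molecules, by 11.8 kcal/mol. Three further levels remain. Set against B3LYP-D3(BJ)/def2-SVP, M06-2X/6-311+G(d,p)//B3LYP-D3(BJ)/def2-SVP raises the barrier, counted from the separated molecules, by 3.3 kcal/mol; both barriers are in electronic energy in the gas phase. Then, set against B3LYP-D3(BJ)/def2-SVP, PBE0-D3(BJ)/def2-SVP//B3LYP-D3(BJ)/def2-SVP lowers the barrier, counted from the separated molecules, by 3.1 kcal/mol; both barriers are in electronic energy in the gas phase. Finally, set against B3LYP-D3(BJ)/def2-SVP, ωB97M-V/def2-TZVP//B3LYP-D3(BJ)/def2-SVP raises the barrier, counted from the separated molecules, by 6.0 kcal/mol; both barriers are in electronic energy in the gas phase.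

Now the barriers themselves, in the same order, headed by the geometry's own level. Level after level on the same structures (the saddle point and the minima on both sides, from B3LYP-D3(BJ)/def2-SVP), the barrier in electronic energy above the separated molecules in the gas phase reads 15.7 kcal/mol at B3LYP-D3(BJ)/def2-SVP, 27.0 kcal/mol at B3LYP/6-31G(d), 27.5 kcal/mol at B3LYP/def2-SVP, 19.0 kcal/mol at M06-2X/6-311+G(d,p), 12.6 kcal/mol at PBE0-D3(BJ)/def2-SVP and 21.7 kcal/mol at ωB97M-V/def2-TZVP.

Now the reaction energies, again headed by the geometry's own level. For this step the calculation gives a -10.1 kcal/mol reaction energy between the separate, relaxed molecules of the two sides, in electronic energy at B3LYP-D3(BJ)/def2-SVP in the gas phase. The next entry is a -0.5 kcal/mol reaction energy between the separate, relaxed molecules of the two sides, in electronic energy at B3LYP/6-31G(d)//B3LYP-D3(BJ)/def2-SVP in the gas phase. Beside it stands a 1.4 kcal/mol reaction energy between the separate, relaxed molecules of the two sides, in electronic energy at B3LYP/def2-SVP//B3LYP-D3(BJ)/def2-SVP in the gas phase. The following single point yields a -13.1 kcal/mol reaction energy between the separate, relaxed molecules of the two sides, in electronic energy at M06-2X/6-311+G(d,p)//B3LYP-D3(BJ)/def2-SVP in the gas phase. Then comes a -18.5 kcal/mol reaction energy between the separate, relaxed molecules of the two sides, in electronic energy at PBE0-D3(BJ)/def2-SVP//B3LYP-D3(BJ)/def2-SVP in the gas phase. The remaining single point yields a -13.6 kcal/mol reaction energy between the separate, relaxed molecules of the two sides, in electronic energy at ωB97M-V/def2-TZVP//B3LYP-D3(BJ)/def2-SVP in the gas phase.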